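The reactant `[CH3:1][O:2][CH:5]1[CH2:9][O:8]1` is a three-membered ring of C5, O8 and C9. C5 carries a methoxy group through O2, and the methyl carbon of that group, C1, bears H1. C9 is the methylene carbon of the ring. With labels the step is `[CH3:1][O:2][CH:5]1[O:8][CH2:9]1>>[CH3:9][CH:5]=[O:8].[O:2]=[CH2:1]`.

Which bonds have to change? The products are `[CH3:9][CH:5]=[O:8]` and `[CH2:1]=[O:2]`. C1-H1 breaks and C9-H1 forms, which places the hydrogen on the former ring methylene. C5-O2 breaks, which separates the two fragments, and C9-O8 breaks, which opens the ring. C1-O2 rises to a double bond and C5-O8 rises to a double bond. The reacting atoms H1, C1, O2, C5, O8 and C9 form a ring of six atoms at the transition state.

What would one expect from the structures alone? The forecaster reasoned that the ring bond from C9 to O8 should break readily. It reasoned that O2 could assist at C5 as the exocyclic bond lengthens. The forecaster judged the hydrogen transfer between two carbons to be the hardest part of the step. It expected the opening of the small ring and the two new carbonyl groups to keep the cost below that of an unassisted hydrogen shift. The forecaster thought that C9 would accept the hydrogen only once its bond to O8 had begun to break. It therefore expected the hydrogen to be further detached from C1 than attached to C9, with both distances stretched and the one to C9 the longer.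

Where does the hydrogen sit at the saddle point? The calculation gives this comparison: C1-H1 at the transition state, 1.30 Å, is shorter than C9-H1, 1.46 Å. On the forming bond, the blind forecast of 1.42 Å for C9-H1 at the transition state is 0.04 Å shorter than the calculated value and counts as a hit. On the breaking bond, the forecast of 1.38 Å for C1-H1 is 0.08 Å longer than the calculated value and counts as a hit.

How do the two carbon-oxygen bonds compare there? In the calculated geometry C9-O8 at the transition state, 2.11 Å, is longer than C5-O2, 1.61 Å.

How far has each bond come? A word on terms: by bond order is meant the Wiberg bond order in the IAO basis, by charge the IAO charge, at B3LYP-D3(BJ)/def2-SVP on the data set's geometries. For the hydrogen, C1-H1 stands at 41% of its change in bond order at the transition state, and C9-H1 stands at 39% of its change in bond order. On these two bonds: the blind forecast that C1-H1 would be further along than C9-H1 at the transition state does not hold: at the transition state, C1-H1 and C9-H1 are about equally far along. For the two carbon-oxygen bonds, C5-O2 stands at 34% of its change in bond order at the transition state, and C9-O8 stands at 67% of its change in bond order. Setting the ring bond beside the new bond at the same carbon, at the transition state, C9-H1 is less advanced than C9-O8. The calculation also gives a synchronicity of 0.84 at the transition state.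

Which side does the saddle point look like? Over all four bonds, on average the four forming and breaking bonds stand at 45% of their change in bond order at the transition state, and this is a central transition state.

How is the charge spread over the six reacting atoms? The calculation gives a charge of 0.09 e on H1 at the transition state. The two ring atoms whose bond opens carry a charge of -0.46 e on O8 and a charge of -0.19 e on C9.

How high is the barrier? On the convention: energies are given in electronic energy at B3LYP-D3/TZVP in the gas phase, unless something else is named, and a barrier is counted from the reactant as the data set optimised it on its own. Bond orders and charges are ours, at B3LYP-D3(BJ)/def2-SVP on the geometries of the RGD1 data set; the energies are that set's own, at B3LYP-D3/TZVP; the set assigned the saddle point to this reaction with a trained classifier, and it reports no path followed from it at a DFT level. The calculation gives a 58.9 kcal/mol barrier in electronic energy at B3LYP-D3/TZVP in the gas phase (above the reactant as the data set optimised it on its own). On the barrier, the blind forecast of 40.0 kcal/mol for the barrier in electronic energy at B3LYP-D3/TZVP in the gas phase (above the reactant as the data set optimised it on its own) lies 18.9 kcal/mol under the calculated value.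

How do the two sides compare in energy? The calculation gives a reaction energy of -14.3 kcal/mol in electronic energy at B3LYP-D3/TZVP in the gas phase (between the molecules of the two sides, each as the data set optimised it on its own). For the back reaction it gives a reverse barrier in electronic energy at B3LYP-D3/TZVP in the gas phase (above the separate products, each as the data set optimised it on its own) that comes to 73.2 kcal/mol.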